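`CN(C)C(=O)[CH:4]=[N+:8]=[N-:7].CO[C:1]#[CH:5]`

Which bonds between the labelled atoms C4, C1, N7 and C5 have to be made, and which broken, in `CN(C)C(=O)[CH:4]=[N+:8]=[N-:7].CO[C:1]#[CH:5]>>CO[C:1]1=[CH:5][N:7]=[N:8][C@@H:4]1C(=O)N(C)C`?

As drawn, from left to right, this step is a 1,3-dipolar cycloaddition of a diazo compound to an alkyne.

Two bonds form: C4-C1 and N7-C5. The drawing marks no bond as broken. C4-N8 drops to a single bond. C1-C5, a triple bond in the alkyne, stands as a double bond in the product.

What does each reactant bring to these bonds? The diazo compound `CN(C)C(=O)[CH:4]=[N+:8]=[N-:7]` has C4 bearing one hydrogen and a dimethylamide group, the latter attached through its carbonyl carbon. N8, the central nitrogen, has the formal positive charge, and N7, the terminal nitrogen, has the formal negative charge. The alkyne `CO[C:1]#[CH:5]` has a methoxy group on C1, attached through oxygen, and one hydrogen on C5.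

What does the product look like at these atoms? In `CO[C:1]1=[CH:5][N:7]=[N:8][C@@H:4]1C(=O)N(C)C`, C1, C5, N7, N8 and C4 make up a five-membered ring, and both nitrogens are formally uncharged. C4 keeps its hydrogen and its dimethylamide group and is a stereocentre, drawn with one configuration.

A barrier is counted from the separated molecules; every barrier here is an electronic energy at B3LYP-D3(BJ)/def2-SVP; a solvent model enters by single points alone, on the geometries optimised in the gas phase.

The barrier of this step is 13.2 kcal/mol in the gas phase, 14.5 kcal/mol in a conductor-like polarizable continuum model of toluene; the shift with the change of medium is +1.3 kcal/mol.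

Looking at all 739 counted steps of this class, the barrier shifts by a median of +1.0 kcal/mol, in eight of ten steps by +0.1 kcal/mol to +1.7 kcal/mol; this step belongs to those counted and lies within that span.

Should a further step of the class come up, its barrier in the gas phase plus 1.0 kcal/mol stands for the one in the conductor-like model of toluene, the margin being 0.9 kcal/mol, the farthest that the span runs from its median; that margin is on the change of medium alone; more than half of the median shift is margin here (0.9 kcal/mol of 1.0 kcal/mol): the direction carries to a further step, the size much less so.

For the step at hand, 13.2 kcal/mol plus 1.0 kcal/mol gives 14.2 kcal/mol, and the calculation in the conductor-like model of toluene has 14.5 kcal/mol, so that 0.3 kcal/mol lies between the two, inside the margin; without the 1.0 kcal/mol of the rule the gap is 1.3 kcal/mol.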